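Start at the reactant end of the path, with the ring whole and every bond in place. The reactant is `C[c:1]1[c:3](C)[nH][nH:7][c:5]1=[O:6]`, a ring of five atoms: C1 and C3 each carry a methyl group, C3 is joined to a ring nitrogen, that nitrogen is joined to N7, and N7 is joined to the carbonyl carbon C5, which closes the ring back to C1 and holds O6 outside it. The product is `C[C:1]([C:3]1(C)N[NH:7]1)=[C:5]=[O:6]`. Here N7 has left C5 and sits on C3, so a ring of three atoms appears, made of C3, N7 and the other nitrogen. C5 is left with only C1 and O6 as neighbours.

Read off the drawings, the changes are these. N7-C3 forms. N7-C5 breaks. C3-C1 drops to a single bond, and C5-C1 rises to a double bond. The atoms that do the work, N7, C5, C1 and C3, make a ring of four atoms at the transition state.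

For someone who has to judge whether such a ring contraction is a realistic route, three things are open. Where do the atoms stand at the start of the stretch in which the bonds change, and what has the energy come to there? Does N7 let go of C5 and take hold of C3 in one motion, or one after the other? And how high is the top of the path?

Two conventions are needed for what comes next. For the energies, the level is B3LYP-D3(BJ)/def2-SVP in the gas phase and the energies are given in electronic energy, unless something else is named; a barrier is counted from the minimum at the reactant end of the path. For the bonds, bond orders are Wiberg bond orders in the IAO basis and charges are IAO charges.

The place to look is N7 and its two carbon partners, the one it holds and the one across the ring. The calculation gives that at 2% of the stretch of the path in which the bonds change the electronic energy at B3LYP-D3(BJ)/def2-SVP in the gas phase is 18.1 kcal/mol above the minimum at the reactant end of the path, with N7-C3 at 2.23 Å (bond order 0.06), N7-C5 at 1.53 Å (0.96).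

Next, move on toward the middle of the stretch and look at the same two distances again, side by side with their bond orders. There the calculation gives that at 49% of that stretch the energy is 71.6 kcal/mol, with N7-C3 at 2.20 Å (bond order 0.18), N7-C5 at 2.26 Å (0.39).

That leaves the question of sequence for the two bonds at N7. On this the calculation finds that along the path N7-C5 changes before N7-C3.

What remains is the height of the top, the number that a chemist planning this contraction asks for. For the path itself the calculation gives a barrier of 95.4 kcal/mol in electronic energy above the minimum at the reactant end of the path at B3LYP-D3(BJ)/def2-SVP in the gas phase. On the same geometries, the second method gives a barrier of 93.5 kcal/mol in electronic energy above the minimum at the reactant end of the path at ωB97M-V/def2-TZVP//B3LYP-D3(BJ)/def2-SVP in the gas phase.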